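`O=[C:9]1[O:4][CH2:5][CH:3]=[CH:8][C@H:2]1C(F)F>>O=[C:9]=[O:4].FC(F)/[CH:2]=[CH:8]\[CH:3]=[CH2:5]`

`O=[C:9]1[O:4][CH2:5][CH:3]=[CH:8][C@H:2]1c1ccncc1>>O=[C:9]=[O:4].c1cc(/[CH:2]=[CH:8]\[CH:3]=[CH2:5])ccn1`

Taken from left to right as drawn, the one reaction is a retro-hetero-Diels-Alder loss of carbon dioxide from a 3,6-dihydro-2-pyranone to a diene and so is the other.

The difluoromethyl member and the 4-pyridyl member start from the same six-membered ring, a cyclic ester with one carbon-carbon double bond, and each gives carbon dioxide plus an open-chain diene. On the left-hand side of both, C9 is the carbonyl carbon, bonded to O4 and C2; O4 is bonded to the methylene carbon C5; C5 is bonded to C3; C3 is double-bonded to C8; and C8 is bonded to C2. On the right-hand side, C2-C9 and C5-O4 are gone: these two ring bonds break. C9 and O4 now stand in carbon dioxide, where O4-C9 rises to a double bond. C2, C8, C3 and C5 make up the diene chain: C2-C8 rises to a double bond, C3-C5 rises to a double bond, and C8-C3 drops to a single bond. The one group that changes sits on C2. In the difluoromethyl member it is a carbon bearing two fluorines and a hydrogen; in the 4-pyridyl member it is a pyridine ring, bonded through the carbon opposite its nitrogen. On both sides the group stands directly on C2, an atom whose bonds change: in the ring on the left, at the end of the diene chain on the right.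

At neither level is a structure relaxed again: reactants and products stand as optimised at B3LYP-D3(BJ)/def2-SVP; gas phase and electronic energy are common to the four reaction energies; one definition serves both members: right-hand side less left-hand side, taken between the separate, relaxed molecules of the two sides; lower means more negative or less positive, and a lower member is named only where the two differ by more than 1.0 kcal/mol.

The reaction energies at B3LYP-D3(BJ)/def2-SVP are 3.4 kcal/mol (the difluoromethyl member) and -2.2 kcal/mol (the 4-pyridyl member): the 4-pyridyl member is lower in reaction energy by 5.6 kcal/mol.

For the reaction energy at ωB97M-V/def2-TZVP the calculation returns 2.2 kcal/mol for the difluoromethyl member and -1.2 kcal/mol for the 4-pyridyl member; the two differ by 3.4 kcal/mol, with the 4-pyridyl member the lower.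

Subtracting the difluoromethyl member's reaction energy from the 4-pyridyl member's gives the energy of a formal exchange: the 4-pyridyl member's reaction forwards, the difluoromethyl member's backwards.

From B3LYP-D3(BJ)/def2-SVP to ωB97M-V/def2-TZVP, -1.2 kcal/mol is the shift of the difluoromethyl member's reaction energy and +1.0 kcal/mol that of the 4-pyridyl member's; that takes the difference from -5.6 kcal/mol to -3.4 kcal/mol: a change of 2.2 kcal/mol.

The count for this class covers 387 pairs built from 306 reactions: the median shift of a reaction energy is 1.3 kcal/mol in size, the median change of a difference 0.4 kcal/mol; eight in ten differences change by 1.2 kcal/mol or less; for the 285 pairs that can be ranked at B3LYP-D3(BJ)/def2-SVP, the ranking at ωB97M-V/def2-TZVP is the same in 254, reversed in none and too close to call in 31; this pair was itself counted.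

In the case of one more pair from this class, estimate the difference at ωB97M-V/def2-TZVP by the one at B3LYP-D3(BJ)/def2-SVP; eight times out of ten the two lie within 1.2 kcal/mol; the lower member stays the lower in 254 of 285 pairs that can be ranked; for a single reaction energy the median shift is 1.3 kcal/mol, two times the difference's 0.4 kcal/mol or more; the 1.2 kcal/mol reflects how the differences scatter, not how accurate either level is.

This pair's own difference changes by 2.2 kcal/mol between the two settings, outside the rule's 1.2 kcal/mol; and the 4-pyridyl member keeps the lower reaction energy from B3LYP-D3(BJ)/def2-SVP to ωB97M-V/def2-TZVP.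

How often such an estimate holds was counted on some computed cases of the class; for further cases it may hold less often.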